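Which bonds have to be made and broken in `FC(F)(F)[CH2:1]/[C:5](c1ccccc1)=[CH:7]\[CH:2]=[CH:4]/[CH:6]=[CH2:3]>>FC(F)(F)/[CH:1]=[C:5](c1ccccc1)/[CH:7]=[CH:2]\[CH:4]=[CH:6]/[CH3:3]`?

As drawn, from left to right, this step is a [1,7]-sigmatropic hydrogen shift.

The bond H1-C3 forms and the bond H1-C1 breaks. These two are the only bonds that appear or vanish as drawn. Six further bonds, all between carbons, keep their atoms and change their order.

What links C1 to C3 in the reactant? A chain of seven carbons runs C1, C5, C7, C2, C4, C6, C3. It carries three double bonds, C5-C7, C2-C4 and C6-C3, which alternate with the single bonds C7-C2 and C4-C6. The single bond C1-C5 joins this conjugated triene to a saturated carbon.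

What sits at the reacting atoms? C1 is a methylene carbon: it bears H1, a second hydrogen and the trifluoromethyl group, and its remaining bond goes to C5. C3 is the methylene end of the triene, with two hydrogens and its double bond to C6. Between them, C5 bears the phenyl group, and C7, C2, C4 and C6 each bear one hydrogen.

What is new in the product? C6-C3 drops to a single bond, and C3 now bears three hydrogens, the former H1 among them, as a methyl group. C1-C5 rises to a double bond, and C1 now bears one hydrogen and the trifluoromethyl group. C7-C2 and C4-C6 rise to double bonds, while C5-C7 and C2-C4 drop to single bonds. The phenyl group stays on C5.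

Gas phase, electronic energies, barriers from the reactant at its lowest located minimum; the geometries come from B3LYP-D3(BJ)/def2-SVP. This step's barrier reads 25.4 kcal/mol at B3LYP-D3(BJ)/def2-SVP and 31.4 kcal/mol at ωB97M-V/def2-TZVP, a move by +6.0 kcal/mol. Its class, 151 steps computed alike, has a median of +6.5 kcal/mol for that change, with eight of ten from +5.7 kcal/mol to +7.3 kcal/mol: this step lies inside that span. In eight of ten or more of these steps the class's median, added to the barrier at B3LYP-D3(BJ)/def2-SVP, gave the barrier at ωB97M-V/def2-TZVP to within 0.8 kcal/mol: on a next step of the class computed alike allow for that much. This step's own sum, 31.9 kcal/mol, misses its barrier at ωB97M-V/def2-TZVP by 0.5 kcal/mol: within the allowance.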